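In `COC(=O)C[N+:5](=[CH2:7])[CH-:1][C:6](C)=[C:4](C)[CH3:9]>>COC(=O)C[N:5]([CH3:7])/[CH:1]=[C:6](/C)[C:4](C)=[CH2:9]`, the nitrogen N5 carries three groups: the methylene end C7, joined to it by a double bond; the carbon C1, which bears one hydrogen; and a methylene carrying the methyl ester group. N5 has the formal positive charge and C1 the formal negative charge. From C1 the chain runs to C6, which bears one methyl group and is double-bonded to C4. C4 bears two methyl groups, and one of them is C9, which holds H9. As drawn, from left to right, this step is a [1,6] shift of hydrogen from a methyl group, cis to the dipole on the far carbon of the vinyl group, to the methylene end of a vinyl azomethine ylide, giving an N-methyl-1-aminodiene.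

H9-C9 breaks and the new bond H9-C7 forms. N5-C7 drops to a single bond, C6-C1 rises to a double bond, C4-C6 drops to a single bond, and C9-C4 rises to a double bond. In the product `[CH2:9]=[C:4](C)/[C:6](C)=[CH:1]\[N:5]([CH3:7])CC(=O)OC`, C7 is a methyl group on N5, C9 is a terminal methylene with two hydrogens, and neither N5 nor C1 carries a formal charge.

Barriers from the reactant at its lowest located minimum, in electronic energy, in the gas phase, on geometries optimised at B3LYP-D3(BJ)/def2-SVP. From B3LYP/def2-SVP to B3LYP-D3(BJ)/def2-SVP this step's barrier goes from 4.0 kcal/mol to 3.1 kcal/mol: by -0.9 kcal/mol. In its class 127 steps are computed alike, median move -1.5 kcal/mol; between -2.2 kcal/mol and -0.2 kcal/mol fall eight of ten moves: this step lies inside that span. For a next step computed alike expect the barrier at B3LYP-D3(BJ)/def2-SVP within 1.3 kcal/mol of its barrier at B3LYP/def2-SVP plus the class's median: for eight of ten or more of the counted steps the allowance was enough. This step's own barriers, 4.0 kcal/mol at B3LYP/def2-SVP and 3.1 kcal/mol at B3LYP-D3(BJ)/def2-SVP, differ by 0.9 kcal/mol; after the median is added the sum, 2.5 kcal/mol, stands 0.6 kcal/mol away, within the allowance. This step is itself among the 127 steps counted.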